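`Br[c:4]1[cH:9][cH:8]o[cH:11]1.O=C1C=CC(=O)[CH:2]=[C:1]1F`
`Br[c:4]1[cH:9][cH:8]o[cH:11]1.O=C1C=C(F)C(=O)[CH:10]=[CH:3]1`

Student: Which bonds does each of the eight paths make, and how high are their barriers?

Tutor: Begin with the two molecules as drawn. The furan `Br[c:4]1[cH:9][cH:8]o[cH:11]1` is a ring of five atoms. Its two carbons next to the oxygen are C8 and C11; C11 is joined to C4, which bears the bromine, and C8 is joined to C9, which bears a hydrogen. The quinone `O=C1C=CC(=O)C(F)=C1` has two ring double bonds, each flanked by the two carbonyl groups. One of them is C1-C2, with fluorine on C1 and hydrogen on C2. The other is C3-C10, with hydrogen on both carbons, and C10 stands next to the carbonyl group that adjoins the fluorine-bearing carbon.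

Here is the fork. On paths 5 and 6 the new bonds are C8-C1 and C11-C2, as in `Br[c:4]1[cH:9][cH:8]o[cH:11]1.O=C1C=CC(=O)[CH:2]=[C:1]1F>>O=C1C=CC(=O)[C@@H:2]2[C@H:11]3O[C@H:8]([CH:9]=[C:4]3Br)[C@:1]12F`. On paths 7 and 8 the furan is turned round, and C8-C2 and C11-C1 form. On paths 3 and 4 the bonds C8-C10 and C11-C3 form, and on paths 1 and 2 the bonds C8-C3 and C11-C10 form. Paths 1, 3, 5 and 7 are endo; paths 2, 4, 6 and 8 are exo. In every case the reacting atoms make a ring of six atoms at the transition state.

The forecaster reasoned that the choice of quinone double bond would be the widest split. It reasoned that fluorine would push lone-pair density back into its alkene, and that C1 would become a quaternary centre in the adduct. The forecaster expected that all four paths on the hydrogen-only bond would lie below the four on the fluorinated bond. Each endo path should then beat its exo partner, the forecaster thought, through extra overlap with the carbonyl groups. The orientation of the furan was expected to count least. The forecaster mistakenly argued that joining C11 to C10 would keep bromine away from the fluorinated side, when that pairing in fact puts bromine on that side, and so concluded that paths 1 and 2 should edge out paths 3 and 4. It thought that joining C11 to C1 would bring bromine toward fluorine, so paths 7 and 8 should sit above paths 5 and 6.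

A word on convention: energies are given in electronic energy at ωB97M-V/def2-TZVP//B3LYP-D3(BJ)/def2-SVP in the gas phase, unless something else is named, and a barrier is counted from the separated molecules. Now the ranking: the blind forecast that the barriers would rise in the order path 1, path 3, path 2, path 4, path 5, path 7, path 6 and path 8 holds as far as the calculation tells them apart: in rising order of the barrier in electronic energy above the separated molecules at ωB97M-V/def2-TZVP//B3LYP-D3(BJ)/def2-SVP in the gas phase: path 1, 12.9 kcal/mol, and path 3, 13.0 kcal/mol, about the same; path 2, 14.1 kcal/mol, and path 4, 14.2 kcal/mol, about the same; path 7, 16.5 kcal/mol, and path 5, 16.7 kcal/mol, and path 6, 17.0 kcal/mol, and path 8, 17.3 kcal/mol, about the same.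

For the two front paths, the barrier in electronic energy above the separated molecules at ωB97M-V/def2-TZVP//B3LYP-D3(BJ)/def2-SVP in the gas phase of path 3 and that of path 1 lie 0.1 kcal/mol apart, which counts as about the same. On that pair, path 1 and path 3 lie too close to name a winner. Across the whole set the calculation finds a range of 4.4 kcal/mol between the lowest and the highest value of the barrier in electronic energy above the separated molecules at ωB97M-V/def2-TZVP//B3LYP-D3(BJ)/def2-SVP in the gas phase in the series.

Next, the transition states themselves. For what comes now, by bond order is meant the Wiberg bond order in the IAO basis, by charge the IAO charge, at B3LYP-D3(BJ)/def2-SVP. As to position, the transition state is central in all eight paths. On the fluorinated bond, at the transition state of path 5, C11-C2 and C8-C1 are about equally far along, and at the transition state of path 7, C8-C2 and C11-C1 are about equally far along. On the other bond, C8-C3 and C11-C10 are about equally far along at the transition state of path 1.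

Does the reaction energy go along with the barrier here?

Among the eight paths, in every pair that differs in both, the lower barrier in electronic energy above the separated molecules at ωB97M-V/def2-TZVP//B3LYP-D3(BJ)/def2-SVP in the gas phase goes with the lower reaction energy between the separate, relaxed molecules of the two sides; in four further pairs the barrier differs though the reaction energy does not.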